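I read the drawing before anything else: `CC(=O)[N-:8][N+:9](C)=[CH2:7].C/[CH:6]=[CH:1]\OC(F)(F)F>>CC(=O)[N:8]1[N:9](C)[CH2:7][C@H:6](C)[C@@H:1]1OC(F)(F)F`. N8 carries the acetyl group and the formal negative charge. N9 is its neighbour. N9 carries a methyl group and the formal positive charge. N9 is double-bonded to C7, a methylene end with two hydrogens. That settles the first partner. On the second partner, C6 and C1 share a double bond. C6 carries a methyl group. C1 carries the oxygen of the trifluoromethoxy group. Each of these two carbons has one hydrogen.

As drawn, from left to right, this step is a 1,3-dipolar cycloaddition of an azomethine imine to an alkene.

Now I write down what the drawing demands. C7-C6 forms. N8-C1 forms. C7-N9 drops to a single bond. C6-C1 drops to a single bond. The drawn product holds a five-membered ring with two nitrogens side by side. Both formal charges are gone in the product as drawn. The acetyl group stays on N8. The methyl group stays on N9. In the product C6 still carries its methyl group and C1 still carries the trifluoromethoxy oxygen. C7 ends up as a ring methylene between N9 and C6. The transition state I follow is the exo one.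

Now I need numbers. The level is B3LYP-D3(BJ)/def2-SVP in the gas phase, the energies are given in electronic energy and a barrier is counted from the complex of the two partners, unless something else is named. The bond orders are of Wiberg's kind, in the IAO basis.

C7-C6 and N8-C1 are the two bonds to watch. At 26% of the stretch of the path in which the bonds change, the electronic energy at B3LYP-D3(BJ)/def2-SVP in the gas phase is 13.1 kcal/mol above the complex of the two partners, with C7-C6 at 2.22 Å (bond order 0.28), N8-C1 at 2.51 Å (0.16).

Where does the transition state lie? The transition state is reached at 34% of the stretch of the path in which the bonds change. How far have the bond changes come there? Judged by how far the bond changes have come at the transition state, 34% on average (under 40% early, over 60% late), the transition state is early; the per cent of the stretch says where it lies on the way, which is another measure. Which of the two new bonds has come further there? At the transition state, N8-C1 is less advanced than C7-C6. How high is that point? The calculation finds a 14.2 kcal/mol barrier at B3LYP-D3(BJ)/def2-SVP in the gas phase, in electronic energy, above the complex of the two partners. Beside it stands a 17.7 kcal/mol barrier at ωB97M-V/def2-TZVP//B3LYP-D3(BJ)/def2-SVP in the gas phase, in electronic energy, above the complex of the two partners.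

I go back to C7-C6 and N8-C1. At 48% of the stretch of the path in which the bonds change, the electronic energy at B3LYP-D3(BJ)/def2-SVP in the gas phase is 8.9 kcal/mol above the complex of the two partners, with C7-C6 at 1.81 Å (bond order 0.74), N8-C1 at 2.29 Å (0.41). The point at 48% of that stretch is not the path's end: its energy stands 46.7 kcal/mol above the minimum at the product end of the path. The whole path carries a -37.8 kcal/mol reaction energy at B3LYP-D3(BJ)/def2-SVP in the gas phase, in electronic energy, between the minima at the two ends of the path.

Do the two new bonds change together or one after the other? Along the path N8-C1 lags behind C7-C6. C7-C6 reaches half of its change at 37% of the stretch of the path in which the bonds change, and N8-C1 reaches half of its change at 58% of that stretch. The path has a single stage.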